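How high is the barrier of this step, and how much does that number change with the level of theory?

Start with the groups on the reacting atoms in the reaction as drawn, `C/[CH:1]=[CH:5]/[CH:7]=[CH:2]/C.C1COC([CH:4]=[O:3])O1>>C[C@H:1]1[CH:5]=[CH:7][C@@H:2](C)[O:3][C@@H:4]1C1OCCO1`. In the open chain, C1 and C2 are the two ends of the diene, and each of them carries a methyl group. C5 and C7 are the inner carbons, and each carries a hydrogen and no further group. In the other molecule, O3 is doubly bonded to C4. C4 also carries a hydrogen and a five-membered ring of three carbons and two oxygens, attached through the ring carbon that stands between the two oxygens. Comparing the two sides of the drawing, two bonds form, C1-C4 and C2-O3. C5-C7 rises to a double bond. C1-C5, C7-C2 and C4-O3 each drop to a single bond.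

As drawn, from left to right, this step is a hetero-Diels-Alder reaction of a diene with a heterodienophile.

The saddle point and the minima on both sides were optimised at B3LYP-D3(BJ)/def2-SVP, and every other level here is a single point on those geometries. The saddle point is exo, and its reacting atoms form a ring of six atoms. That leaves three questions for you to keep in mind. How high is the barrier at each level? What is the reaction energy at each level? How far does each barrier stand from the one at the geometry's own level?

In what comes, energies are given in electronic energy at B3LYP-D3(BJ)/def2-SVP in the gas phase and a barrier is counted from the separated molecules, unless something else is named. The level that found the geometries returns an 11.9 kcal/mol barrier at B3LYP-D3(BJ)/def2-SVP in the gas phase, in electronic energy, above the separated molecules. Next comes a 22.1 kcal/mol barrier at B3LYP/6-31G(d)//B3LYP-D3(BJ)/def2-SVP in the gas phase, in electronic energy, above the separated molecules. For the next functional, the two basis sets in turn yield a 14.4 kcal/mol barrier at M06-2X/6-31G(d)//B3LYP-D3(BJ)/def2-SVP in the gas phase, in electronic energy, above the separated molecules and a 16.4 kcal/mol barrier at M06-2X/6-311+G(d,p)//B3LYP-D3(BJ)/def2-SVP in the gas phase, in electronic energy, above the separated molecules. The last functional brings a 15.4 kcal/mol barrier at ωB97X-D/def2-SVP//B3LYP-D3(BJ)/def2-SVP in the gas phase, in electronic energy, above the separated molecules and then a 20.0 kcal/mol barrier at ωB97X-D/def2-TZVP//B3LYP-D3(BJ)/def2-SVP in the gas phase, in electronic energy, above the separated molecules.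

Now turn to the two ends of the path, the product against the starting molecules. The level that found the geometries returns a reaction energy of -29.9 kcal/mol at B3LYP-D3(BJ)/def2-SVP in the gas phase, in electronic energy, between the separate, relaxed molecules of the two sides. Next comes a reaction energy of -20.0 kcal/mol at B3LYP/6-31G(d)//B3LYP-D3(BJ)/def2-SVP in the gas phase, in electronic energy, between the separate, relaxed molecules of the two sides. The next functional, in its two basis sets, yields a reaction energy of -36.5 kcal/mol at M06-2X/6-31G(d)//B3LYP-D3(BJ)/def2-SVP in the gas phase, in electronic energy, between the separate, relaxed molecules of the two sides and a reaction energy of -32.6 kcal/mol at M06-2X/6-311+G(d,p)//B3LYP-D3(BJ)/def2-SVP in the gas phase, in electronic energy, between the separate, relaxed molecules of the two sides. The last functional brings a reaction energy of -36.0 kcal/mol at ωB97X-D/def2-SVP//B3LYP-D3(BJ)/def2-SVP in the gas phase, in electronic energy, between the separate, relaxed molecules of the two sides and then a reaction energy of -28.7 kcal/mol at ωB97X-D/def2-TZVP//B3LYP-D3(BJ)/def2-SVP in the gas phase, in electronic energy, between the separate, relaxed molecules of the two sides.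

Back to the barrier, then, and to the third question, with the levels in the same order. For the first single point, going from B3LYP-D3(BJ)/def2-SVP to B3LYP/6-31G(d)//B3LYP-D3(BJ)/def2-SVP, in electronic energy in the gas phase, raises the barrier, counted from the separated molecules, by 10.2 kcal/mol. With the next functional, going from B3LYP-D3(BJ)/def2-SVP to M06-2X/6-31G(d)//B3LYP-D3(BJ)/def2-SVP, in electronic energy in the gas phase, raises the barrier, counted from the separated molecules, by 2.5 kcal/mol, and going from B3LYP-D3(BJ)/def2-SVP to M06-2X/6-311+G(d,p)//B3LYP-D3(BJ)/def2-SVP, in electronic energy in the gas phase, raises the barrier, counted from the separated molecules, by 4.5 kcal/mol. With the last functional, going from B3LYP-D3(BJ)/def2-SVP to ωB97X-D/def2-SVP//B3LYP-D3(BJ)/def2-SVP, in electronic energy in the gas phase, raises the barrier, counted from the separated molecules, by 3.5 kcal/mol, and going from B3LYP-D3(BJ)/def2-SVP to ωB97X-D/def2-TZVP//B3LYP-D3(BJ)/def2-SVP, in electronic energy in the gas phase, raises the barrier, counted from the separated molecules, by 8.1 kcal/mol.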